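For the reaction `[CH:2]#[N+:9][CH2-:6].FC(F)(F)[C:4]1=[CH:5]CCCC1>>FC(F)(F)[C@@:4]12CCCC[C@@H:5]1[CH:2]=[N:9][CH2:6]2` and its three relatives, which differ in the group on C4, which quantity changes from member to member along with the barrier?

Two bonds have to be made, C2-C5 and C6-C4, and no bond has to be broken outright; C5-C4 drops to a single bond in the same step. C2 is a terminal carbon tied to N9 by a triple bond, and N9 is bonded to the methylene carbon C6. As drawn, N9 carries a formal plus charge and C6 a formal minus charge. These two carbons are the ends of `[CH:2]#[N+:9][CH2-:6]`, the same molecule in all four members. C4 and C5 are the two carbons of the double bond in the ring, and the pairing is fixed: C2 binds C5 and C6 binds C4. The product `FC(F)(F)[C@@:4]12CCCC[C@@H:5]1[CH:2]=[N:9][CH2:6]2` holds a five-membered ring with one nitrogen, fused to the six-membered ring of the alkene. In that product C2 and N9 share a double bond.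

What differs sits on C4 and nowhere else, directly on the atom that takes up the new bond to C6. The alkenes are `FC(F)(F)[C:4]1=[CH:5]CCCC1` in the trifluoromethyl member, `CC[C:4]1=[CH:5]CCCC1` in the ethyl member, `COC(=O)O[C:4]1=[CH:5]CCCC1` in the methoxycarbonyloxy member and `FC(F)[C:4]1=[CH:5]CCCC1` in the difluoromethyl member. C5 carries a hydrogen in every member. The remaining four ring carbons are methylene groups throughout. Read by the atom that binds to C4, the members fall into two groups: in the trifluoromethyl, difluoromethyl and ethyl members a carbon stands on C4, in the methoxycarbonyloxy member an oxygen. Among the three with a carbon there, the trifluoromethyl and difluoromethyl groups carry fluorine on it, three atoms and two, and the ethyl group carries none. In each product C4 is bonded to four non-hydrogen atoms.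

Three things are open: how high each barrier is, how far the bonds have come at the transition state, and which quantity goes with the barrier.

Unless something else is named, an energy here is an electronic energy at ωB97M-V/def2-TZVP on geometries from B3LYP-D3(BJ)/def2-SVP in the gas phase and a barrier is counted from the separated molecules. How high, then, is the climb in each member? In rising order of the barrier in electronic energy above the separated molecules at ωB97M-V/def2-TZVP//B3LYP-D3(BJ)/def2-SVP in the gas phase: the trifluoromethyl member, 8.5 kcal/mol; the difluoromethyl member, 10.3 kcal/mol; the methoxycarbonyloxy member, 12.3 kcal/mol, and the ethyl member, 13.1 kcal/mol, about the same. The members span a range of 4.6 kcal/mol between the lowest and the highest value of the barrier in electronic energy above the separated molecules at ωB97M-V/def2-TZVP//B3LYP-D3(BJ)/def2-SVP in the gas phase in the series.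

The first quantity to try is the energy of the whole change, from the separate reactants to the product. The calculation arrives at a reaction energy of -75.3 kcal/mol in electronic energy between the separate, relaxed molecules of the two sides at ωB97M-V/def2-TZVP//B3LYP-D3(BJ)/def2-SVP in the gas phase for the trifluoromethyl member. Beside it stands a reaction energy of -73.2 kcal/mol in electronic energy between the separate, relaxed molecules of the two sides at ωB97M-V/def2-TZVP//B3LYP-D3(BJ)/def2-SVP in the gas phase for the ethyl member. Next comes a reaction energy of -76.2 kcal/mol in electronic energy between the separate, relaxed molecules of the two sides at ωB97M-V/def2-TZVP//B3LYP-D3(BJ)/def2-SVP in the gas phase for the methoxycarbonyloxy member. With these goes a reaction energy of -74.4 kcal/mol in electronic energy between the separate, relaxed molecules of the two sides at ωB97M-V/def2-TZVP//B3LYP-D3(BJ)/def2-SVP in the gas phase for the difluoromethyl member. Does the reaction energy go along with the barrier here?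

Among the four members, in two of the three pairs that differ in both, the lower barrier in electronic energy above the separated molecules at ωB97M-V/def2-TZVP//B3LYP-D3(BJ)/def2-SVP in the gas phase goes with the lower reaction energy between the separate, relaxed molecules of the two sides, in the other one with the higher: the two do not go one way together; in two further pairs the barrier differs though the reaction energy does not.

Now to the transition state itself. The bond orders are of Wiberg's kind, in the IAO basis, at B3LYP-D3(BJ)/def2-SVP. Where on the path does it stand? The transition state is early in all four members. How far have the forming bonds come there? On average the two forming bonds stand at 26% of their change in bond order at the transition state of the trifluoromethyl member, and on average the two forming bonds stand at 27% of their change in bond order at the transition state of the ethyl member. On average the two forming bonds stand at 27% of their change in bond order at the transition state of the methoxycarbonyloxy member, and on average the two forming bonds stand at 27% of their change in bond order at the transition state of the difluoromethyl member.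

How evenly do the two new bonds share that progress? The calculation finds a synchronicity of 0.90 at the transition state of the trifluoromethyl member and a synchronicity of 0.99 at the transition state of the ethyl member. Beside these stand a synchronicity of 0.98 at the transition state of the methoxycarbonyloxy member and a synchronicity of 0.94 at the transition state of the difluoromethyl member. Bond by bond, C6-C4 and C2-C5 are about equally far along at the transition state of the ethyl member, and C2-C5 and C6-C4 are about equally far along at the transition state of the difluoromethyl member. At the transition state of the methoxycarbonyloxy member, C2-C5 and C6-C4 are about equally far along. C6-C4 at the transition state of the trifluoromethyl member, 2.50 Å, is longer than C2-C5, 2.33 Å.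

Each transition state has two lengths, one for each bond that forms, and each can be read against the barrier on its own. What of C2-C5, the bond at the carbon with the hydrogen? In rising order of the length of C2-C5 at the transition state: the trifluoromethyl member, 2.33 Å, and the methoxycarbonyloxy member, 2.35 Å, and the difluoromethyl member, 2.36 Å, about the same; the ethyl member, 2.41 Å. And C6-C4, the bond at the carbon that bears the group? The optimised structures have a C6-C4 distance of 2.50 Å at the transition state of the trifluoromethyl member and a C6-C4 distance of 2.38 Å at the transition state of the ethyl member. With them stand a C6-C4 distance of 2.42 Å at the transition state of the methoxycarbonyloxy member and a C6-C4 distance of 2.45 Å at the transition state of the difluoromethyl member. Does the C6-C4 distance go along with the barrier?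

Among the four members, in every pair that differs in both, the lower barrier in electronic energy above the separated molecules at ωB97M-V/def2-TZVP//B3LYP-D3(BJ)/def2-SVP in the gas phase goes with the longer C6-C4 distance at the transition state; in one further pair the barrier differs though that distance does not.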